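I start with what sits on the reacting atoms. One partner is `O=Cc1cccc([C:7]#[N+:6][S-:3])c1`. C7 carries a benzene ring, and that ring holds a formyl group in the meta position. N6 stands next to C7 with a positive formal charge. S3 ends the chain with a negative formal charge. The other partner is `[CH:4]#[C:8]Cl`. C8 carries the chlorine. C4 carries the hydrogen. Now I write out the whole step: `O=Cc1cccc([C:7]#[N+:6][S-:3])c1.Cl[C:8]#[CH:4]>>O=Cc1cccc(-[c:7]2[n:6][s:3][cH:4][c:8]2Cl)c1`. The step drawn here, read from left to right, is a 1,3-dipolar cycloaddition of a nitrile sulfide to an alkyne. I read off two new bonds: C7-C8 forms, and S3-C4 forms. The ring of the new heterocycle has five atoms. The formyl group is drawn alike on both sides.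

How high should the climb be, judging from the structures alone? The forecaster reasoned that this dipole would be reactive and weakly bound. It expected the two linear fragments to pay distortion energy on the way into the ring. The alkyne in particular should have to bend. And what should the end of the step look like? The forecaster reasoned that two pi bonds would be traded for two sigma bonds. It expected the fragile dipole to be consumed. It thought the new ring would release further energy.

I have both lines of thought down, so I turn to the energies. Barriers are counted from the separated molecules; unless something else is named they are given in electronic energy, in the gas phase, at ωB97M-V/def2-TZVP//B3LYP-D3(BJ)/def2-SVP. For the climb, the calculation gives a barrier in electronic energy above the separated molecules at ωB97M-V/def2-TZVP//B3LYP-D3(BJ)/def2-SVP in the gas phase that comes to 12.1 kcal/mol. The blind forecast of 13.0 kcal/mol for the barrier in electronic energy above the separated molecules at ωB97M-V/def2-TZVP//B3LYP-D3(BJ)/def2-SVP in the gas phase was 0.9 kcal/mol too high, which counts as a hit.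

Now I keep the geometries and change only the method. The barrier in electronic energy above the separated molecules in the gas phase, always with the saddle point and the minima on both sides as optimised at B3LYP-D3(BJ)/def2-SVP, comes to 8.3 kcal/mol at B3LYP-D3(BJ)/def2-SVP, 16.2 kcal/mol at B3LYP/6-31G(d), 10.6 kcal/mol at B3LYP-D3(BJ)/def2-TZVP and 12.1 kcal/mol at ωB97M-V/def2-TZVP. I compare each method with the one used for the geometry. In electronic energy in the gas phase, the change from B3LYP-D3(BJ)/def2-SVP to B3LYP/6-31G(d)//B3LYP-D3(BJ)/def2-SVP raises the barrier, counted from the separated molecules, by 7.9 kcal/mol. Then there is the other comparison, where in electronic energy in the gas phase, the change from B3LYP-D3(BJ)/def2-SVP to B3LYP-D3(BJ)/def2-TZVP//B3LYP-D3(BJ)/def2-SVP raises the barrier, counted from the separated molecules, by 2.3 kcal/mol.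

Solvent comes last, and I take the two continuum models one at a time. Going from the gas phase to a conductor-like polarizable continuum model of acetonitrile at B3LYP-D3(BJ)/def2-SVP, in electronic energy, raises the barrier, counted from the separated molecules, by 2.2 kcal/mol. Next, going from the gas phase to the SMD (solvation model based on density) continuum model of acetonitrile at B3LYP-D3(BJ)/def2-SVP, in electronic energy, raises the barrier, counted from the separated molecules, by 2.1 kcal/mol. I switch to the other solvent. Going from the gas phase to a conductor-like polarizable continuum model of toluene at B3LYP-D3(BJ)/def2-SVP, in electronic energy, raises the barrier, counted from the separated molecules, by 1.1 kcal/mol. And finally, going from the gas phase to the SMD (solvation model based on density) continuum model of toluene at B3LYP-D3(BJ)/def2-SVP, in electronic energy, raises the barrier, counted from the separated molecules, by 1.6 kcal/mol.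

That leaves the place where the step leads. The calculation reports a -91.9 kcal/mol reaction energy in electronic energy between the separate, relaxed molecules of the two sides at ωB97M-V/def2-TZVP//B3LYP-D3(BJ)/def2-SVP in the gas phase. The blind forecast of -62.0 kcal/mol for the reaction energy in electronic energy between the separate, relaxed molecules of the two sides at ωB97M-V/def2-TZVP//B3LYP-D3(BJ)/def2-SVP in the gas phase was 29.9 kcal/mol too high. The path itself shows a -86.3 kcal/mol reaction energy in electronic energy between the minima at the two ends of the path at ωB97M-V/def2-TZVP//B3LYP-D3(BJ)/def2-SVP in the gas phase. The same path also carries a -77.8 kcal/mol reaction energy in electronic energy between the minima at the two ends of the path at B3LYP-D3(BJ)/def2-SVP in the gas phase.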